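`N#CC[C:1]#[N+:9][S-:4].c1coc([CH:7]=[O:2])n1`

One partner is an open chain. At one end stands a cyano group; a methylene carbon links that group to C1; C1 is joined by a triple bond to N9, and N9 carries S4 at the end of the chain. N9 bears a formal positive charge and S4 a formal negative charge. The other partner is an aldehyde. Its carbon C7 carries one hydrogen and a double bond to O2, and its remaining bond goes to a carbon of a five-membered ring that holds one oxygen and one nitrogen. That ring carbon lies between the ring oxygen and the ring nitrogen. So C1 has the methylene carbon beside it, S4 has only N9 beside it, and C7 has the ring on it. The step as drawn is `N#CC[C:1]#[N+:9][S-:4].c1coc([CH:7]=[O:2])n1>>N#CC[C:1]1=[N:9][S:4][O:2][C@@H:7]1c1ncco1`.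

The step drawn here, read from left to right, is a 1,3-dipolar cycloaddition of a nitrile sulfide to a carbonyl group.

This way round is one of two ways in which these two partners could add; calculation alone does not settle which way such partners take in an experiment.

Read against the drawing, the product keeps the cyano group, the methylene carbon and the ring on C7. C1-C7 forms, and S4-O2 forms. As drawn, C1-N9 goes from a triple bond to a double bond, and C7-O2 drops to a single bond. C7 becomes a stereocentre that keeps its one hydrogen. In the drawn product a new five-membered ring stands beside the old one, holding carbon, nitrogen, sulfur, oxygen and carbon in turn.

The two new bonds are the ones to follow along the path. Here the level is B3LYP-D3(BJ)/def2-SVP in the gas phase, energies are told in electronic energy and a barrier is measured from the complex of the two partners, save where something else is named. By bond order is meant the Wiberg bond order in the IAO basis, by charge the IAO charge. The path runs in one stage.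

Where do C1-C7 and S4-O2 stand on the climb from the complex of the two partners? 24% of the way along the stretch of the path in which the bonds change, the electronic energy at B3LYP-D3(BJ)/def2-SVP in the gas phase lies 11.8 kcal/mol above the complex of the two partners; C1-C7 measures 2.37 Å (bond order 0.12), S4-O2 measures 2.66 Å (0.10).

How high is the top of that climb? The calculation gives a barrier of 17.6 kcal/mol above the complex of the two partners, in electronic energy at B3LYP-D3(BJ)/def2-SVP in the gas phase, and beside it stands a barrier of 18.8 kcal/mol above the complex of the two partners, in electronic energy at ωB97M-V/def2-TZVP//B3LYP-D3(BJ)/def2-SVP in the gas phase.

Where does the transition state lie? The transition state comes at 52% of the stretch of the path in which the bonds change.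

What do C1-C7 and S4-O2 measure at the transition state? 52% of the way along the stretch of the path in which the bonds change, the electronic energy at B3LYP-D3(BJ)/def2-SVP in the gas phase lies 17.6 kcal/mol above the complex of the two partners; C1-C7 measures 1.98 Å (bond order 0.43), S4-O2 measures 2.41 Å (0.30).

How far have the bond changes come at the transition state? Judged by how far the bond changes have come at the transition state, 40% on average (under 40% early, over 60% late), the transition state is central; the per cent of the stretch says where it lies on the way, which is another measure.

Where do C1-C7 and S4-O2 stand on the product side of the transition state? 97% of the way along the stretch of the path in which the bonds change, the electronic energy at B3LYP-D3(BJ)/def2-SVP in the gas phase lies 2.8 kcal/mol below the complex of the two partners; C1-C7 measures 1.57 Å (bond order 0.92), S4-O2 measures 1.91 Å (0.75).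

The path goes on beyond the point at 97% of that stretch: the energy there is still 5.7 kcal/mol above the minimum at the product end of the path. The calculation puts the whole step at a -8.5 kcal/mol reaction energy between the minima at the two ends of the path, in electronic energy at B3LYP-D3(BJ)/def2-SVP in the gas phase. This step's reaction energy is better taken from ωB97M-V/def2-TZVP, which on the same geometries gives -23.1 kcal/mol.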